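In `[BH3-:6][NH3+:4].CC/[CH:1]=[N:9]/C>>[BH2:6][NH2:4].CC[CH2:1][NH:9]C`, the bonds to be made are H4-N9 and H6-C1, and the bonds to be broken are H4-N4 and B6-H6.

As drawn, from left to right, this step is a transfer of two hydrogens from an amine borane to an imine.

Which molecule gives up the two hydrogens? It is `[BH3-:6][NH3+:4]`, in which B6 and N4 are joined by a single bond. B6 bears three hydrogens, H6 among them, and carries a formal negative charge. N4 also bears three hydrogens, H4 among them, and carries a formal positive charge. The two charges cancel, and the molecule as drawn is neutral overall.

Which molecule takes them up? It is `CC/[CH:1]=[N:9]/C`, with a double bond between C1 and N9. C1 bears one hydrogen and an ethyl group. N9 bears a methyl group and no hydrogen. Neither atom carries a formal charge. The ethyl and methyl groups have no bond on the list of those that change.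

Which hydrogen ends on which atom? H6 stands on boron and ends on C1. H4 stands on nitrogen and ends on N9. Each end of the double bond thus takes one hydrogen, and the two hydrogens come from neighbouring atoms of the one amine borane.

What is new in the products? C1-N9 drops to a single bond. In `CC[CH2:1][NH:9]C`, C1 now bears two hydrogens and N9 bears the former H4. In `[BH2:6][NH2:4]`, B6 and N4 each bear two hydrogens, and neither atom carries a formal charge as drawn.

Geometries from B3LYP-D3(BJ)/def2-SVP; on them electronic energies in the gas phase, barriers from the separated molecules. +7.1 kcal/mol: by so much this step's barrier moves from B3LYP-D3(BJ)/def2-SVP, 5.6 kcal/mol, to ωB97M-V/def2-TZVP, 12.7 kcal/mol. That move has a median of +7.1 kcal/mol in its class (52 steps computed alike) and runs from +6.5 kcal/mol to +8.6 kcal/mol in eight of ten: this step lies inside that span. The barrier at B3LYP-D3(BJ)/def2-SVP with the class's median added came within 1.5 kcal/mol of the barrier at ωB97M-V/def2-TZVP in eight of ten or more of these steps: allow for as much on a next step of the class. On this step itself 5.6 kcal/mol with the median added gives 12.7 kcal/mol, 0.0 kcal/mol from the 12.7 kcal/mol at ωB97M-V/def2-TZVP: within that allowance; with nothing added the two barriers lie 7.1 kcal/mol apart; this step is one of the 52 steps counted.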